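In `[CH2-:8][N+:7]#[C:2]c1ccccc1`, C2 carries a phenyl group and is triple-bonded to N7, which bears a formal positive charge. N7 is joined to C8, a methylene end with a formal negative charge. In `[CH2:4]=[CH:9]C`, C9 carries a methyl group, while C4 is the plain methylene end of the double bond.

What happens to these two molecules? The step as drawn is `c1ccc([C:2]#[N+:7][CH2-:8])cc1.C[CH:9]=[CH2:4]>>C[C@@H:9]1[C:2](c2ccccc2)=[N:7][CH2:8][CH2:4]1`. As drawn, from left to right, this step is a 1,3-dipolar cycloaddition of a nitrile ylide to an alkene. C2-C9 forms, and C8-C4 forms as a new bond. C9-C4 drops to a single bond, and C2-N7 drops from a triple to a double bond. The product `C[C@H]1CCN=C1c1ccccc1` holds a five-membered ring.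

What should the climb look like from the structures alone? One would expect the occupied frontier orbital of the dipole to lie high. The forecaster reasoned that the dipole should bend toward the cycloaddition geometry at small cost. It expected the phenyl group on C2 to spread the dipole and to raise the barrier somewhat. The forecaster expected the methyl group on C9 to change the barrier only marginally.

And what should the step give off? The forecaster reasoned that a high-energy ylide and a carbon-carbon pi bond would become two carbon-carbon sigma bonds and a carbon-nitrogen double bond. It expected the step to run very strongly downhill, and it thought the lost conjugation of the phenyl group would take away a small amount, though it was mistaken to count that conjugation as lost, since the phenyl group stays conjugated with the C2-N7 double bond in the product.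

How high is the barrier? What follows is electronic energy at ωB97M-V/def2-TZVP on geometries from B3LYP-D3(BJ)/def2-SVP in the gas phase, with each barrier counted from the separated molecules, wherever nothing else is named. The saddle point stands at a barrier that comes to 7.2 kcal/mol in electronic energy above the separated molecules at ωB97M-V/def2-TZVP//B3LYP-D3(BJ)/def2-SVP in the gas phase. Concerning the climb, the blind forecast of 7.0 kcal/mol for the barrier in electronic energy above the separated molecules at ωB97M-V/def2-TZVP//B3LYP-D3(BJ)/def2-SVP in the gas phase was 0.2 kcal/mol too low, which counts as a hit.

What happens to that number as the kind of energy changes? The next rung is a barrier that comes to 8.4 kcal/mol in electronic energy with zero-point energy above the separated molecules at ωB97M-V/def2-TZVP//B3LYP-D3(BJ)/def2-SVP in the gas phase. Then comes a barrier that comes to 7.9 kcal/mol in enthalpy above the separated molecules at ωB97M-V/def2-TZVP//B3LYP-D3(BJ)/def2-SVP in the gas phase. The step to free energy brings a barrier that comes to 20.5 kcal/mol in free energy (harmonic, 1 atm) above the separated molecules at ωB97M-V/def2-TZVP//B3LYP-D3(BJ)/def2-SVP in the gas phase. The treatment of the low modes gives a barrier that comes to 21.0 kcal/mol in free energy (low modes after Grimme, 1 atm) above the separated molecules at ωB97M-V/def2-TZVP//B3LYP-D3(BJ)/def2-SVP in the gas phase.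

One choice remains. The standard state of a free energy for dissolved molecules is the reference concentration at which each species is counted, a unit molar concentration. With the harmonic treatment, the calculation arrives at a barrier that comes to 18.6 kcal/mol in free energy (harmonic, 1 M) above the separated molecules at ωB97M-V/def2-TZVP//B3LYP-D3(BJ)/def2-SVP in the gas phase. With the low modes treated as well, the climb stands at a barrier that comes to 19.2 kcal/mol in free energy (low modes after Grimme, 1 M) above the separated molecules at ωB97M-V/def2-TZVP//B3LYP-D3(BJ)/def2-SVP in the gas phase.

What do other levels say on the same geometries? The barrier in electronic energy above the separated molecules in the gas phase, always with the saddle point and the minima on both sides as optimised at B3LYP-D3(BJ)/def2-SVP, comes to 4.2 kcal/mol at B3LYP-D3(BJ)/def2-SVP, 3.3 kcal/mol at PBE0-D3(BJ)/def2-SVP, 4.3 kcal/mol at PBE0-D3(BJ)/def2-TZVP, 6.4 kcal/mol at ωB97X-D/def2-SVP and 7.2 kcal/mol at ωB97M-V/def2-TZVP. Each of them can be set against the level that made the geometries. From B3LYP-D3(BJ)/def2-SVP to PBE0-D3(BJ)/def2-SVP//B3LYP-D3(BJ)/def2-SVP the barrier, counted from the separated molecules, moves by 0.9 kcal/mol: the two values count as about the same; both barriers are in electronic energy in the gas phase. From B3LYP-D3(BJ)/def2-SVP to PBE0-D3(BJ)/def2-TZVP//B3LYP-D3(BJ)/def2-SVP the barrier, counted from the separated molecules, moves by 0.1 kcal/mol: the two values count as about the same; both barriers are in electronic energy in the gas phase. From B3LYP-D3(BJ)/def2-SVP to ωB97X-D/def2-SVP//B3LYP-D3(BJ)/def2-SVP the barrier, counted from the separated molecules, rises by 2.2 kcal/mol; both barriers are in electronic energy in the gas phase.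

Where does the step lead? The path has a reaction energy of -66.6 kcal/mol in electronic energy between the minima at the two ends of the path at B3LYP-D3(BJ)/def2-SVP in the gas phase. It also has a reaction energy of -73.7 kcal/mol in electronic energy between the minima at the two ends of the path at ωB97M-V/def2-TZVP//B3LYP-D3(BJ)/def2-SVP in the gas phase. The step has a reaction energy of -77.4 kcal/mol in electronic energy between the separate, relaxed molecules of the two sides at ωB97M-V/def2-TZVP//B3LYP-D3(BJ)/def2-SVP in the gas phase. The blind forecast of -57.0 kcal/mol for the reaction energy in electronic energy between the separate, relaxed molecules of the two sides at ωB97M-V/def2-TZVP//B3LYP-D3(BJ)/def2-SVP in the gas phase was 20.4 kcal/mol too high.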